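`C[C:3](C)=[NH:5].C1[CH2:6][CH:9]1[OH:8]`

Start from the ring of six reacting atoms at the saddle point, C3, N5, H8, O8, C9 and C6, in this reaction: `C[C:3](C)=[NH:5].C1[CH2:6][CH:9]1[OH:8]>>C[C:3](C)([NH2:5])[CH2:6]C[CH:9]=[O:8]`. The class of this step gathers steps that start from two molecules, drawn from a public data set and recomputed at one level, in each of which, as here, a carbon-carbon bond forms, a hydrogen-nitrogen bond forms, a carbon-carbon bond breaks, a hydrogen-oxygen bond breaks, a carbon-oxygen single bond becomes a double bond and a carbon-nitrogen double bond becomes a single bond. In the steps of one class the same bonds change and the same ones share an atom; the members have at most 10 non-hydrogen atoms.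

One molecule is the imine of acetone: C3 carries two methyl groups and a double bond to N5, and N5 carries a single hydrogen. The other molecule is cyclopropanol, a three-membered carbon ring. Its carbons are C9, C6 and one unlabelled methylene carbon. C9 carries the hydroxyl group, O8 with H8 on it, plus one hydrogen. C6 is a methylene carbon, bonded to C9 directly and to the unlabelled carbon.

Note for later: H8 is the hydroxyl hydrogen, and N5 is its new partner. O8-H8 breaks and H8-N5 forms. On the carbon side, C9-C6 breaks, which opens the three-membered ring, and C6-C3 forms, a carbon-carbon link between the two molecules. C9-O8 rises to a double bond. C3-N5 drops to a single bond.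

New in the product `C[C:3](C)([NH2:5])[CH2:6]C[CH:9]=[O:8]`: an open chain with an amino group on C3, which now bears two methyl groups, N5 and C6, and an aldehyde at C9, which bears O8, one hydrogen and the unlabelled carbon. C6 and that unlabelled carbon make the two-carbon link between C3 and C9.

In this class two molecules meet at the saddle point; level, geometries and harmonic frequencies: B3LYP-D3(BJ)/def2-SVP; ideal gases, 298.15 K, 1 atm each; barriers count from the separated molecules. Three terms lead from the electronic barrier to the free energy of activation: zero-point energy, thermal enthalpy, and minus the temperature times the entropy, each as a change. +12.8 kcal/mol: that is the correction of this step, whose barrier is 19.8 kcal/mol in electronic energy and 32.6 kcal/mol in free energy. Taken alone the entropy term amounts to +13.6 kcal/mol; joining two freely moving molecules into one unit at the saddle point trades translation and rotation for vibration. Counted over 129 of the class's steps, the correction has a median of +11.1 kcal/mol; the middle four fifths reach from +9.9 kcal/mol to +12.4 kcal/mol; the step told here lies over that range. With only the electronic barrier of a further step in hand: add 11.1 kcal/mol, keep 1.3 kcal/mol as margin; at least four of five counted steps lay inside. Checked on this step itself: 30.9 kcal/mol from the rule, 32.6 kcal/mol from the calculation, a distance of 1.7 kcal/mol, outside the margin. B3LYP-D3(BJ)/def2-SVP puts this step's electronic barrier too low: on the same geometries ωB97M-V/def2-TZVP gives 29.4 kcal/mol.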